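`CC[N:7]=[N+:2]=[N-:6].C[C:9](C)=[CH2:1]`

An ethyl group sits on N7 of the azide `CC[N:7]=[N+:2]=[N-:6]`. Its chain of three nitrogens runs N7, N2, N6, with the formal positive charge on the central atom N2 and the formal negative charge on the end atom N6, which carries no substituent. In the alkene `C[C:9](C)=[CH2:1]` the double bond C1-C9 has two unlike ends: C1 is a methylene end with two hydrogens, and C9 carries two methyl groups and no hydrogen. The azide offers two end atoms, N7 and N6, and the alkene offers two end atoms, C1 and C9, so two pairings of ends are possible. The product as drawn is `CC[N:7]1[N:2]=[N:6][C:9](C)(C)[CH2:1]1`, and it shows which pairing this step makes. The ethyl-bearing N7 is bonded to the methylene carbon C1, and the bare end N6 is bonded to C9, which now carries the two methyl groups, N6 and C1. Read bond by bond, N7-C1 forms and N6-C9 forms, so two bonds form in the same step. N7-N2 drops to a single bond, and C1-C9 drops to a single bond. Nothing leaves: every atom of both molecules stands in the one product, the ethyl group still on N7 and the two methyl groups still on C9. The atoms N7, N2, N6, C9 and C1 close a five-membered ring with three nitrogens in a row and two carbons, and the product is drawn with no formal charges. At the saddle point of this step the reacting atoms form a ring of five atoms. The question now is how high that saddle point lies.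

Energies are electronic, at B3LYP-D3(BJ)/def2-SVP; the barrier is counted from the complex of the two partners; each number in a solvent rests on single points at the gas-phase geometries and is set against the gas phase; 0.5 kcal/mol or less counts as about the same. The calculation finds a barrier of 19.8 kcal/mol in the gas phase for this step. The conductor-like model raises the barrier by 0.9 kcal/mol in acetonitrile and raises it by 0.6 kcal/mol in toluene. SMD raises the barrier by 0.3 kcal/mol in acetonitrile and lowers it by 0.4 kcal/mol in toluene: both count as about the same as in the gas phase. For toluene SMD leaves the barrier 1.0 kcal/mol below the conductor-like model's, the larger of the two gaps between the models. Charges are IAO charges. The labelled atoms are the three nitrogens N7, N2 and N6 of the azide and the two alkene carbons C1 and C9; at them N7-C1 and N6-C9 form, N7-N2 and C1-C9 drop to single bonds, and N2-N6 is drawn double on both sides. The labelled atoms bear 0.34 e less charge, whatever its sign, at the transition state than at the reactant end of the path. In every 100 steps computed alike whose labelled atoms bear over 0.10 e less charge, signs aside, at the transition state, acetonitrile in the conductor-like model lowers the barrier in 31, raises it in 32 and leaves it about the same in 37: this step belongs to the 32 with the higher barrier; in SMD acetonitrile leaves this step's barrier about the same.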